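`Br[C:3]#[N+:7][O-:5].CC[C:2](C(C)(C)C)=[S:6]`

C3 carries a bromine atom and is triple-bonded to N7; N7 bears a formal positive charge and is joined to O5, which bears a formal negative charge. In the other molecule, C2 carries an ethyl group and a tert-butyl group and is double-bonded to S6. The reaction as drawn is `Br[C:3]#[N+:7][O-:5].CC[C:2](C(C)(C)C)=[S:6]>>CC[C@@:2]1(C(C)(C)C)[O:5][N:7]=[C:3](Br)[S:6]1`. The step drawn here, read from left to right, is a 1,3-dipolar cycloaddition of a nitrile oxide to a thiocarbonyl group.

Two new bonds form, C3-S6 and O5-C2. S6-C2 drops to a single bond. C3-N7 is drawn triple on the left and double on the right, and O5-N7 is drawn single on both sides. The bromine atom stays on C3, the ethyl and tert-butyl groups stay on C2, and N7 stays between O5 and C3. The drawn product holds a ring of five atoms, and its C2 carries four different neighbours: the ethyl group, the tert-butyl group, O5 and S6. The formal charges on N7 and O5 are absent from it.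

To follow these bonds along the path, two conventions are needed. Barriers are counted from the complex of the two partners; unless something else is named they are given in electronic energy, in the gas phase, at B3LYP-D3(BJ)/def2-SVP. Throughout, by bond order is meant the Wiberg bond order in the IAO basis, by charge the IAO charge. Where do C3-S6 and O5-C2 stand near the start of the stretch in which they change? In the calculation, at 3% of the stretch of the path in which the bonds change the electronic energy at B3LYP-D3(BJ)/def2-SVP in the gas phase is 3.7 kcal/mol above the complex of the two partners, with C3-S6 at 2.79 Å (bond order 0.06), O5-C2 at 2.68 Å (0.06).

The next atoms to look at are the four that the new bonds join: C3, S6, O5 and C2. Where does the transition state lie? By the calculation, the transition state lies at 26% of the stretch of the path in which the bonds change.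

How high does that structure stand? The calculation finds a barrier in electronic energy above the complex of the two partners at B3LYP-D3(BJ)/def2-SVP in the gas phase that comes to 5.8 kcal/mol. Beside it stands a barrier in electronic energy above the complex of the two partners at ωB97M-V/def2-TZVP//B3LYP-D3(BJ)/def2-SVP in the gas phase that comes to 7.8 kcal/mol.

How far have the two forming bonds come in bond order at the transition state? In the optimised structure, the two forming bonds have made 20% of their change in bond order at the transition state, on average: by that measure (under 40% early, over 60% late) it is early; where it lies on the way, in per cent of the stretch, is another measure. Along the path the bonds change in one stage.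

Where do C3-S6 and O5-C2 stand near the close of the stretch? On the computed path, at 97% of the stretch of the path in which the bonds change the electronic energy at B3LYP-D3(BJ)/def2-SVP in the gas phase is 31.1 kcal/mol below the complex of the two partners, with C3-S6 at 1.84 Å (bond order 0.99), O5-C2 at 1.57 Å (0.84). The point at 97% of that stretch is not the path's end: its energy stands 8.5 kcal/mol above the minimum at the product end of the path. For the step as drawn, the calculation gives a -39.6 kcal/mol reaction energy in electronic energy between the minima at the two ends of the path at B3LYP-D3(BJ)/def2-SVP in the gas phase. For steps of this kind the more reliable ωB97M-V/def2-TZVP puts the reaction energy about 10 kcal/mol lower than B3LYP-D3(BJ)/def2-SVP does, which would make it about -50 kcal/mol for this step.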